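Which bonds have to be made and broken in `c1cc([CH:4]=[CH2:5])co1.C[C:8](=[O:3])[O:2][OH:1]>>c1cc([C@H:4]2[CH2:5][O:1]2)co1.C[C:8]([OH:3])=[O:2]`?

As drawn, from left to right, this step is an epoxidation of an alkene by a peracid (the Prilezhaev reaction).

Three bonds form: C5-O1, C4-O1 and H1-O3. Two bonds break: O1-H1 and O1-O2. The left side holds two molecules. One is a furan, a five-membered ring of four carbons and one oxygen, with a vinyl group on a ring carbon that has no bond to the ring oxygen. In that vinyl group, C4 is bonded to the furan and bears one hydrogen, while C5 is the terminal methylene, with two hydrogens. C5-C4 drops to a single bond. The other molecule is peracetic acid. Its C8 bears a methyl group, a double bond to O3 and a single bond to O2, and the chain continues from O2 through O1 to H1. At C8, O2-C8 rises to a double bond and C8-O3 drops to a single bond. The right side also holds two molecules. One is an epoxide, with a three-membered ring of two carbons and one oxygen attached to the furan through one ring carbon. That carbon, C4, is drawn as a stereocentre with one configuration. The other is acetic acid.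

By reaction energy is meant the difference between the separate, relaxed molecules of the two sides; electronic energies in the gas phase are used throughout; only the level of the energy changes: the geometries are those of B3LYP-D3(BJ)/def2-SVP. From M06-2X/def2-TZVP to ωB97M-V/def2-TZVP this step's reaction energy goes from -50.3 kcal/mol to -47.0 kcal/mol: a shift of +3.3 kcal/mol. Over 503 counted steps of this class, the same change of level shifts the reaction energy by +3.1 kcal/mol in the median, by +2.5 kcal/mol to +3.8 kcal/mol in eight of ten; this step, one of those counted, lies inside that span. For a further step in this class, add 3.1 kcal/mol to the value at M06-2X/def2-TZVP, and the result estimates its reaction energy at ωB97M-V/def2-TZVP, give or take 0.7 kcal/mol, that span's farthest reach from its median; the margin is on the shift between the two levels alone, not on how accurate either level is. Worked on this step, -50.3 kcal/mol plus 3.1 kcal/mol makes -47.2 kcal/mol; the value computed at ωB97M-V/def2-TZVP is -47.0 kcal/mol; 0.2 kcal/mol apart, inside the margin.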